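`Fc1ccccc1[C@@H:1]1[CH2:8][C:2](c2ccccc2)=[N:5]1`

How far has the ring bond C8-C1 stretched by the time this four-membered ring reaches its saddle point?

The step as drawn: `Fc1ccccc1[C@@H:1]1[CH2:8][C:2](c2ccccc2)=[N:5]1>>Fc1ccccc1/[CH:1]=[N:5]/[C:2](c1ccccc1)=[CH2:8]`

The step drawn here, read from left to right, is a four-electron ring opening of a 1-azetine.

Reading the left side: the ring holds four atoms, C1, C8, C2 and N5. C1 carries a hydrogen and the aryl ring with fluorine in the ortho position. C8 is the ring methylene. C2 carries the phenyl group and is joined to N5 by the drawn double bond. C1 is a stereocentre in the ring. On the right side it is an imine carbon, so the stereocentre is gone.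

What has to change? C8-C1 breaks, and that is the one bond drawn as breaking. N5-C1 rises to a double bond, C8-C2 rises to a double bond, and C2-N5 drops to a single bond. The product is an open chain running C1, N5, C2, C8, with a double bond at each end. The aryl ring stays on C1 and the phenyl group stays on C2, so each new double bond carries one aromatic ring.

So the open questions are these. How long is the breaking bond at the saddle point? Where do the three other bonds stand at that moment? Does charge collect at either end of the breaking bond? How high is the climb, how much does it depend on the method, and where does the step end?

By bond order is meant the Wiberg bond order in the IAO basis, by charge the IAO charge, at B3LYP-D3(BJ)/def2-SVP.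

The path takes the breaking bond from C8-C1 at 1.57 Å at the reactant end of the path to C8-C1 at 2.11 Å at the transition state. C8-C1 stands at 46% of its change in bond order, with a C8-C1 bond order of 0.55. The three other bonds of the ring appear in the optimised saddle point with a C8-C2 bond order of 1.28, an N5-C1 bond order of 1.27 and a C2-N5 bond order of 1.53. Placing this point on the path: the saddle point is central, and the path runs in one stage.

Now the two ends of the breaking bond. The methylene carbon appears as C8 with a charge of -0.29 e at the reactant end of the path and C8 with a charge of -0.35 e at the transition state. Its partner, the carbon bearing the aryl ring, appears as C1 with a charge of 0.02 e at the reactant end of the path and C1 with a charge of 0.04 e at the transition state.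

Now the energy. Barriers are counted from the minimum at the reactant end of the path; unless something else is named they are given in electronic energy, in the gas phase, at ωB97M-V/def2-TZVP//B3LYP-D3(BJ)/def2-SVP. Across the methods tried, the barrier in electronic energy above the minimum at the reactant end of the path in the gas phase, always with the saddle point and the minima on both sides as optimised at B3LYP-D3(BJ)/def2-SVP, comes to 27.8 kcal/mol at B3LYP-D3(BJ)/def2-SVP, 31.1 kcal/mol at M06-2X/def2-TZVP, 31.1 kcal/mol at PBE0-D3(BJ)/def2-SVP, 33.1 kcal/mol at ωB97X-D/6-311+G(d,p) and 32.1 kcal/mol at ωB97M-V/def2-TZVP.

The open chain is where the step ends, and the calculation places it at a -1.1 kcal/mol reaction energy in electronic energy between the minima at the two ends of the path at ωB97M-V/def2-TZVP//B3LYP-D3(BJ)/def2-SVP in the gas phase.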